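The step `Oc1ccc(/[CH:4]=[CH:7]/[CH2:8][O:5][CH:1]=[CH2:3])cc1>>Oc1ccc([C@H:4]([CH2:3][CH:1]=[O:5])[CH:7]=[CH2:8])cc1` asks for one new bond, C3-C4, and the loss of one, O5-C8.

As drawn, from left to right, this step is a Claisen-type [3,3]-sigmatropic rearrangement of an allyl vinyl or allyl aryl ether, sulfide or amine.

The reactant is an ether whose oxygen, O5, links two carbon chains. On one side O5 is bonded to C1, a vinyl carbon that bears one hydrogen and is double-bonded to C3, a terminal methylene. On the other side O5 is bonded to C8, a methylene carbon joined to C7. C7 bears one hydrogen and is double-bonded to C4, and that double bond is drawn trans. C4 is the one reacting atom with a substituent other than hydrogen: it bears one hydrogen and a benzene ring, and that ring carries a hydroxyl group para to C4. C1, C3, C7 and C8 bear hydrogens alone, and O5 bears none. The six reacting atoms are joined in a chain, from C3 through C1, O5, C8 and C7 to C4, so the chain ends C3 and C4 are the atoms that bond. At the saddle point the reacting atoms form a ring of six atoms, in a boat shape. In the same step, C3-C4 forms, O5-C8 breaks, C1-O5 rises to a double bond, C7-C8 rises to a double bond, C1-C3 drops to a single bond and C4-C7 drops to a single bond. The product `[CH2:8]=[CH:7][C@@H:4]([CH2:3][CH:1]=[O:5])c1ccc(O)cc1` is an aldehyde, with C1 bearing one hydrogen and the carbonyl oxygen O5. C4 is now a stereocentre that bears a hydrogen, the hydroxyphenyl ring, the methylene C3 and C7, and C7 and C8 make up a new terminal vinyl group.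

Gas phase, electronic energies, barriers from the reactant at its lowest located minimum; the geometries come from B3LYP-D3(BJ)/def2-SVP. This step's barrier is 30.7 kcal/mol at B3LYP-D3(BJ)/def2-SVP and 28.2 kcal/mol at B3LYP-D3(BJ)/def2-TZVP: it moves by -2.5 kcal/mol. Among the 2,091 steps of its class computed alike the median move is -1.3 kcal/mol; between -2.2 kcal/mol and -0.1 kcal/mol lie eight of ten: this step lies under the lower end of that span. A next step of this class computed alike: its barrier at B3LYP-D3(BJ)/def2-SVP plus the class's median, give or take 1.2 kcal/mol, is what to expect at B3LYP-D3(BJ)/def2-TZVP: it held in eight of ten or more of these steps. Tried on this step: 29.4 kcal/mol expected, 28.2 kcal/mol found at B3LYP-D3(BJ)/def2-TZVP: off by 1.2 kcal/mol, inside the allowance.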